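In `CC(C)C[C@@H:9]([CH:1]=[CH2:4])[N+:2](C)(C)[O-:6]>>CC(C)C/[CH:9]=[CH:1]\[CH2:4][O:6][N:2](C)C` the bond to be made is C4-O6 and the bond to be broken is C9-N2. The step drawn here, read from left to right, is a [2,3]-Meisenheimer rearrangement of an allylic amine oxide. The reactant, `[CH2:4]=[CH:1][C@H:9](CC(C)C)[N+:2](C)(C)[O-:6]`, is charged at two neighbouring atoms: N2 is formally positive and O6, bonded to it, is formally negative. N2 also bears two methyl groups and C9. That carbon is a stereocentre drawn with one hydrogen, an isobutyl group and the vinyl group, in which C1 is joined to the methylene end C4 by a double bond. Along the chain, O6 and C4 are linked through N2, C9 and C1. In the product, `CC(C)C/[CH:9]=[CH:1]\[CH2:4][O:6][N:2](C)C`, C4-O6 is the new bond, C1-C9 rises to a double bond and C4-C1 drops to a single bond. C4 is now a methylene group bearing O6, and O6 bears N2, now a neutral nitrogen. C9, the stereocentre of the reactant, is now a doubly bonded carbon bearing one hydrogen and the isobutyl group, and the new double bond is drawn Z. Both barriers are electronic energies in the gas phase, counted from the reactant at its lowest located minimum, on geometries from B3LYP-D3(BJ)/def2-SVP. This step's barrier reads 13.2 kcal/mol at B3LYP-D3(BJ)/def2-SVP and 15.9 kcal/mol at B3LYP-D3(BJ)/def2-TZVP, a move by +2.7 kcal/mol. That move has a median of +2.4 kcal/mol in its class (33 steps computed alike) and runs from +1.1 kcal/mol to +3.2 kcal/mol in eight of ten: this step lies inside that span. The barrier at B3LYP-D3(BJ)/def2-TZVP of a next step computed alike is estimated by its barrier at B3LYP-D3(BJ)/def2-SVP with the class's median added, give or take 1.3 kcal/mol: in the class itself that held for eight of ten or more of the steps. If nothing is added, this step's barrier at B3LYP-D3(BJ)/def2-SVP is 2.7 kcal/mol off the one at B3LYP-D3(BJ)/def2-TZVP; the sum with the median, 15.6 kcal/mol, is 0.3 kcal/mol off, within the allowance. This step belongs to the 33 steps counted. This step's barrier is better taken from ωB97M-V/def2-TZVP, which on the same geometries gives 24.5 kcal/mol.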